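In `C[N:2](O)/[C:3](O)=[N:4]\[CH2:8]C>>C[N:2](O)[CH2:8]C.O[C:3]#[N:4]` the reacting atoms carry an ethyl group on N4 through its methylene carbon C8, a hydroxyl group on C3, and both a methyl and a hydroxyl group on N2. What changes in this step is this: a carbon-nitrogen bond forms, two carbon-nitrogen bonds break and a carbon-nitrogen double bond becomes a triple bond; the class of this step holds steps that start from one molecule, taken from a public data set and computed anew, that share one pattern of such changes with it. In the steps of one class the same bonds change and the same ones share an atom; the members have at most 9 non-hydrogen atoms.

The reactant `C[CH2:8]/[N:4]=[C:3](/O)[N:2](C)O` is a single open-chain molecule with eight non-hydrogen atoms. C3 is its central carbon, with three neighbours: the hydroxyl oxygen, N2 by a single bond and N4 by a double bond. N4 has two neighbours, C3 and C8, and carries no hydrogen. N2 has three neighbours, C3, the methyl carbon and the hydroxyl oxygen, and carries no hydrogen either. C8 is a methylene carbon whose other neighbour is the terminal methyl carbon of the ethyl group. In the step C8-N4 breaks and C8-N2 forms, and N2-C3 breaks and C3-N4 rises to a triple bond. At the saddle point C8, N2, C3 and N4 form a ring of four atoms. In `C[CH2:8][N:2](C)O` N2 now bears the ethyl group through C8, in place of C3. In `[N:4]#[C:3]O`, cyanic acid, C3 bears its hydroxyl group and a triple bond to terminal N4.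

The two barriers told here count from the minimum at the reactant end of the path; in this class one molecule passes through the saddle point; all at B3LYP-D3(BJ)/def2-SVP, geometries and harmonic frequencies too, as an ideal gas at 298.15 K and 1 atm. A free energy of activation holds more than the electronic barrier: the changes in zero-point energy and thermal enthalpy, and the entropy change times minus the temperature. This step has an electronic barrier of 83.5 kcal/mol; in free energy it stands at 80.5 kcal/mol: a correction of -3.0 kcal/mol. The entropy term alone comes to -0.2 kcal/mol: a single molecule keeps its translation and nearly all its rotation on the way to the saddle point. 36 steps of the class are counted: their median correction is -1.9 kcal/mol, and four of five run from -2.9 kcal/mol to -1.0 kcal/mol; this step's correction lies under that range. The rule to carry over: electronic barrier less 1.9 kcal/mol gives the barrier in free energy, within 1.0 kcal/mol for at least four in five counted steps. Here: 81.6 kcal/mol with the median correction, 80.5 kcal/mol by the calculation: 1.1 kcal/mol apart, outside the margin.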